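In `CC[CH:7](CC)[CH2:3][S@:4](C)=[O:5]>>CC[C:7](CC)=[CH2:3].C[S:4][OH:5]`, the bonds to be made and broken are H7-O5, which forms, and H7-C7 and C3-S4, which break. The step drawn here, read from left to right, is a sulfoxide syn elimination. The reactant `CC[CH:7](CC)[CH2:3][S@:4](C)=[O:5]` is a sulfoxide: S4 carries a methyl group, the oxygen O5 and the methylene carbon C3, and is drawn as a stereocentre. C3 is bonded to C7, a carbon that bears two ethyl groups and the hydrogen H7, which places H7 and S4 on neighbouring carbons. In the alkene `[CH2:3]=[C:7](CC)CC`, C7-C3 rises to a double bond, with C3 now a terminal methylene. In methanesulfenic acid `C[S:4][OH:5]`, S4 is joined by a single bond to O5, which now bears the former H7. Counted from the reactant at its lowest located minimum: electronic energies, gas phase, geometries from B3LYP-D3(BJ)/def2-SVP throughout. 23.9 kcal/mol at B3LYP-D3(BJ)/def2-SVP, 30.6 kcal/mol at B3LYP-D3(BJ)/def2-TZVP: this step's barrier moves by +6.7 kcal/mol between the two. Computed alike, 121 steps of its class show a median move of +6.1 kcal/mol; eight of ten are found in the span from +5.0 kcal/mol to +7.2 kcal/mol: this step lies inside that span. The B3LYP-D3(BJ)/def2-TZVP barrier of a next step computed alike is estimated from its B3LYP-D3(BJ)/def2-SVP barrier by adding the class's median, and 1.1 kcal/mol is the allowance: eight of ten or more of the steps counted came within the allowance. Before anything is added, this step's two barriers stand 6.7 kcal/mol apart; adding the median gives 30.0 kcal/mol and leaves 0.6 kcal/mol: within the allowance. This step is itself among the 121 steps counted.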